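For the step `C[S:4][O:8][C:1](C)(C)[C:5]#[C:6]c1c(F)c(F)c(F)c(F)c1F>>C[S@@:4](=[O:8])[C:6](c1c(F)c(F)c(F)c(F)c1F)=[C:5]=[C:1](C)C`, which bonds change, where does the transition state lie, and how high is the barrier?

C1 carries two methyl groups and the oxygen O8, and it is joined to the alkyne carbon C5. The other alkyne carbon, C6, carries a pentafluorophenyl ring. O8 is bonded to S4, and S4 carries a methyl group. Between the two sides as drawn, C6-S4 forms and C1-O8 breaks. C5-C1 rises to a double bond, O8-S4 rises to a double bond, and the triple bond C6-C5 drops to a double bond. The reacting atoms S4, O8, C1, C5 and C6 form a ring of five atoms at the transition state.

As drawn, from left to right, this step is a [2,3]-sigmatropic rearrangement of a propargylic sulfenate to an allenyl sulfoxide.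

From the structures one would expect the two methyl groups to stabilise positive charge on C1, so C1-O8 should loosen ahead of C6-S4. The forecaster reasoned that the pentafluorophenyl ring would make C6 receptive to the sulfur lone pair. That should keep the event in a single stage with no intermediate. The forecaster expected the sulfoxide to be the stronger arrangement, and it reasoned that the transition state would then lie early. The forecaster argued that the tertiary centre and the electron-poor alkyne would lower the barrier.

Throughout, energies are given in electronic energy at B3LYP-D3(BJ)/def2-SVP in the gas phase and a barrier is counted from the minimum at the reactant end of the path, unless something else is named. For the bonds, the charges are IAO charges and the bond orders are of Wiberg's kind, in the IAO basis.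

The two bonds to watch are C6-S4 and C1-O8. In the calculation, 24% of the way along the stretch of the path in which the bonds change, the electronic energy at B3LYP-D3(BJ)/def2-SVP in the gas phase lies 15.3 kcal/mol above the minimum at the reactant end of the path; C6-S4 measures 2.62 Å (bond order 0.13), C1-O8 measures 1.54 Å (0.79).

Where does the transition state lie? 42% of the stretch of the path in which the bonds change lies before the transition state. The blind forecast that the transition state would be early does not hold: judged by how far the bond changes have come at the transition state, 48% on average (under 40% early, over 60% late), the transition state is central; the per cent of the stretch says where it lies on the way, which is another measure.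

How high is that saddle point? The calculation gives a 23.1 kcal/mol barrier in electronic energy above the minimum at the reactant end of the path at ωB97M-V/def2-TZVP//B3LYP-D3(BJ)/def2-SVP in the gas phase. For the path itself the figure is a 19.7 kcal/mol barrier in electronic energy above the minimum at the reactant end of the path at B3LYP-D3(BJ)/def2-SVP in the gas phase. The blind forecast of 16.0 kcal/mol for the barrier in electronic energy above the minimum at the reactant end of the path at B3LYP-D3(BJ)/def2-SVP in the gas phase was 3.7 kcal/mol too low.

Do C6-S4 and C1-O8 change together or one after the other? C6-S4 is half changed at 47% of the stretch of the path in which the bonds change. C1-O8 is half changed at 40% of that stretch. On the sequence, the blind forecast that C1-O8 would change before C6-S4 along the path has the numbers leaning in its favour: they put C1-O8 ahead, though not by enough on every measure for a firm call. The forecast that the path would run in one stage does not hold: the path runs in two stages through a single transition state, with no minimum between them.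

Back to C6-S4 and C1-O8 once more. Along the stretch, 74% of the way along the stretch of the path in which the bonds change, the electronic energy at B3LYP-D3(BJ)/def2-SVP in the gas phase lies 14.2 kcal/mol above the minimum at the reactant end of the path; C6-S4 measures 2.06 Å (bond order 0.63), C1-O8 measures 2.40 Å (0.11).

At 74% of that stretch the path is not yet at its end: the energy there lies 5.2 kcal/mol above the minimum at the product end of the path. The step has a reaction energy that comes to 9.0 kcal/mol in electronic energy between the minima at the two ends of the path at B3LYP-D3(BJ)/def2-SVP in the gas phase. The def2-SVP basis is too small for the bonds of oxidised sulfur. This step's reaction energy is better taken from ωB97M-V/def2-TZVP, which on the same geometries gives +0.5 kcal/mol.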